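If `C=C/C=C/C#N` and `S=C1CCCCC1` join up into a ring, which end of the chain takes the sulfur?

Let us take this slowly, and begin with what the two possible outcomes have in common. Both start from the same pair of molecules, and the atom labels make them easy to follow: `N#C/[CH:3]=[CH:4]/[CH:2]=[CH2:6]` and `C1CC[C:5](=[S:1])CC1`. In the open-chain molecule, C3 and C4 are joined by one double bond, C2 and C6 by the other, and C4 is bonded to C2. C3 carries the cyano group and one hydrogen, while C6 carries two hydrogens. The other molecule is a ring of six carbons with a sulfur doubly bonded to one of them. That ring carbon is C5, and the sulfur is S1.

Whichever way the two meet, the old bonds change alike. C5-S1 drops to a single bond, C4-C3 and C6-C2 each drop to a single bond, and C2-C4 rises to a double bond. Two bonds form on each path. Each product holds a new six-membered ring with one sulfur in it, and that ring shares one carbon with the old ring.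

The fork lies in which two bonds form. One path is `N#C/[CH:3]=[CH:4]/[CH:2]=[CH2:6].C1CC[C:5](=[S:1])CC1>>N#C[C@@H:3]1[CH:4]=[CH:2][CH2:6][C:5]2(CCCCC2)[S:1]1`: C6-C5 forms and C3-S1 forms. Going round its new ring from S1, you meet C3, C4, C2, C6 and C5, and the sulfur ends up on the carbon with the cyano group. The other path is `N#C/[CH:3]=[CH:4]/[CH:2]=[CH2:6].C1CC[C:5](=[S:1])CC1>>N#C[C@H:3]1[CH:4]=[CH:2][CH2:6][S:1][C:5]12CCCCC2`: C3-C5 forms and C6-S1 forms. Going round this ring from S1, you meet C6, C2, C4, C3 and C5, and the sulfur ends up on the methylene end. I will call them the C3-S1 path and the C6-S1 path.

Two questions are open. What do the new bonds look like at each transition state? And which path has the smaller barrier, and by how much? For the bonds we need a yardstick: by bond order is meant the Wiberg bond order in the IAO basis, at B3LYP-D3(BJ)/def2-SVP.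

Take the C3-S1 path. Its two new bonds stand with C6-C5 at 2.20 Å and C3-S1 at 2.61 Å at the transition state of the sulfur at more substituted end path. C6-C5 has made 37% of its change in bond order, and C3-S1 has made 30% of its change in bond order.

Now put the same question to the C6-S1 path, which has C3-C5 at 2.55 Å and C6-S1 at 2.27 Å at the transition state of the sulfur at less substituted end path. C3-C5 has made 24% of its change in bond order, and C6-S1 has made 51% of its change in bond order. For the position of these saddle points on their paths, the transition state is early in both paths.

That brings us to the energies, and for all of them the level is ωB97M-V/def2-TZVP//B3LYP-D3(BJ)/def2-SVP in the gas phase, the energies are given in electronic energy and a barrier is counted from the separated molecules, unless something else is named. Setting the two paths side by side, from the sulfur at more substituted end path to the sulfur at less substituted end path the barrier in electronic energy above the separated molecules at ωB97M-V/def2-TZVP//B3LYP-D3(BJ)/def2-SVP in the gas phase goes down by 3.6 kcal/mol, from 15.7 kcal/mol to 12.1 kcal/mol. On these barriers, the sulfur at less substituted end path is favoured over the sulfur at more substituted end path, of the paths computed.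

What about the two products? The rings are `N#C[C@@H:3]1[CH:4]=[CH:2][CH2:6][C:5]2(CCCCC2)[S:1]1` from the C3-S1 path and `N#C[C@H:3]1[CH:4]=[CH:2][CH2:6][S:1][C:5]12CCCCC2` from the C6-S1 path. Between them, the reaction energy in electronic energy between the separate, relaxed molecules of the two sides at ωB97M-V/def2-TZVP//B3LYP-D3(BJ)/def2-SVP in the gas phase on the sulfur at more substituted end path, -34.8 kcal/mol, and that on the sulfur at less substituted end path, -34.5 kcal/mol, are about the same.

Now go back to the transition states, where one comparison remains inside the C6-S1 path. Which of its two new bonds has come further? C6-S1 is further along than C3-C5 at the transition state of the sulfur at less substituted end path.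

A second pair of barriers stands beside the first: the barrier in electronic energy above the separated molecules at B3LYP-D3(BJ)/def2-SVP in the gas phase on the sulfur at more substituted end path, 9.1 kcal/mol, is higher than that on the sulfur at less substituted end path, 5.4 kcal/mol.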